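Take the structures as drawn, `C(Nc1ncc[c:7]c1OC[CH:5]=[CH2:4])(=O)Nc1ccccc1>>[CH:5]1COc2c(NC(=O)Nc3ccccc3)ncc[c:7]2[CH2:4]1`, and look at what surrounds the reacting atoms. C7 is a radical carbon in a pyridine ring, and its ring neighbour carries the ether oxygen. That oxygen bears a methylene group, which is joined to C5, and C5 is double-bonded to the terminal C4. A phenyl urea group sits on the following ring carbon. Which bonds change? C4-C7 forms, and C4-C5 becomes a single bond. In the drawn product C5 is the radical centre. Read left to right, the step is a six-membered ring closure by an aryl radical onto an allyl group.

What would you expect from these structures? The forecaster reasoned that an aryl radical is unstabilised and forms a strong new carbon-carbon bond. It expected a strongly exothermic addition with an early transition state and a low intrinsic barrier. The forecaster argued that attack at a terminal alkene carbon should be electronically favourable. It also expected a penalty from the tether, since the allyl chain would have to turn for C4 to reach the in-plane radical lobe. The forecaster concluded that this penalty would raise the barrier. It expected the forming bond to remain long in an early step, with the tether pulling it slightly shorter than in an intermolecular case.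

Begin with the reactant, which has C4-C5 of length 1.32 Å at the path's start. And how long are the two bonds at the transition state? The computation shows C4-C7 at 2.32 Å in the transition state and C4-C5 at 1.34 Å at the saddle point. The guess of 2.27 Å for C4-C7 turned out 0.05 Å too short. The optimised product has C4-C7 of length 1.51 Å at the path's end and C4-C5 at 1.49 Å in the path's last minimum.

How high is the climb? For the energies, gas-phase electronic energy is meant, counted from the path's first minimum. OrbMol v2 (a neural network potential) gave both energies and geometries. This step comes out with a barrier of 4.9 kcal/mol. The blind guess of 7.5 kcal/mol for the barrier ended up 2.6 kcal/mol too high. And the energy of the whole step? Here you have a -39.9 kcal/mol reaction energy from start to end of the path. One starting conformer underlies the barrier. The potential stands in for ωB97M-V in def2-TZVPD.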